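The ketone `FC(F)(F)[C:3]1=[C:7](C2CCC2)[C@@H:5]2CC[C@H:4]1[C:9]2=[O:2]` is bicyclic. Its carbonyl carbon C9 bears O2 and forms a one-atom bridge between the ring carbons C4 and C5, and these two bridgehead atoms are also linked by a chain of two methylene groups and through the C3-C7 double bond. C4 is bonded to C3, which carries the trifluoromethyl group; C5 is bonded to C7, which carries the cyclobutyl ring. Each of the two bonds from C9 has an alkene carbon next to it, with a different group on either side. Removing the carbonyl bridge leaves a six-membered ring.

The reaction as drawn is `FC(F)(F)[C:3]1=[C:7](C2CCC2)[C@@H:5]2CC[C@H:4]1[C:9]2=[O:2]>>[O+:2]#[C-:9].FC(F)(F)[C:3]1=[CH:4]CC[CH:5]=[C:7]1C1CCC1`. The step drawn here, read from left to right, is a cheletropic loss of carbon monoxide from a cyclic ketone to a diene. Both bonds from the bridge carbon break, C5-C9 and C4-C9, and C9 leaves with O2 as carbon monoxide. In the remaining ring, C3-C7 drops to a single bond, and C3-C4 and C5-C7 each rise to a double bond; in the departing carbon monoxide, C9-O2 rises to a triple bond. C4 and C5, the two atoms that give up C9, are also ends of the two new double bonds. The trifluoromethyl group and the cyclobutyl ring stay where they are, on C3 and on C7. The height of the path and the sequence of the two breaking bonds remain open in the drawing.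

In what follows, the level is B3LYP-D3(BJ)/def2-SVP in the gas phase, the energies are given in electronic energy and a barrier is counted from the minimum at the reactant end of the path, unless something else is named. By bond order is meant the Wiberg bond order in the IAO basis, by charge the IAO charge.

The atom to watch is C9, with its distances to C4 and C5. 27% of the way along the stretch of the path in which the bonds change, the electronic energy at B3LYP-D3(BJ)/def2-SVP in the gas phase lies 26.4 kcal/mol above the minimum at the reactant end of the path; C5-C9 measures 1.87 Å (bond order 0.67), C4-C9 measures 1.86 Å (0.68). Where along this stretch does the transition state lie? The transition state comes at 49% of the stretch of the path in which the bonds change. How high does it stand? The computed climb to it amounts to a 35.2 kcal/mol barrier at B3LYP-D3(BJ)/def2-SVP in the gas phase, in electronic energy, above the minimum at the reactant end of the path. Beside it stands a 38.8 kcal/mol barrier at ωB97M-V/def2-TZVP//B3LYP-D3(BJ)/def2-SVP in the gas phase, in electronic energy, above the minimum at the reactant end of the path. How far have C5-C9 and C4-C9 gone at that point? The two breaking bonds have made 57% of their change in bond order at the transition state, on average: by that measure (under 40% early, over 60% late) it is central; where it lies on the way, in per cent of the stretch, is another measure. Do C5-C9 and C4-C9 change together or one after the other? Along the path C5-C9 and C4-C9 change together, and at the transition state, C5-C9 and C4-C9 are about equally far along. Along the path the bonds change in one stage.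

Further along the path, C9 remains the atom to watch, now beside C4 and C5. 98% of the way along the stretch of the path in which the bonds change, the electronic energy at B3LYP-D3(BJ)/def2-SVP in the gas phase lies 20.1 kcal/mol above the minimum at the reactant end of the path; C5-C9 measures 2.63 Å (bond order 0.06), C4-C9 measures 2.63 Å (0.05). The point at 98% of that stretch is not the path's end: its energy stands 12.0 kcal/mol above the minimum at the product end of the path. The calculation gives a reaction energy of 8.1 kcal/mol at B3LYP-D3(BJ)/def2-SVP in the gas phase, in electronic energy, between the minima at the two ends of the path.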